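`O=[C:5]=[C:6](Cl)Cl.C[C:4]#[C:8]Br`

Bonds to make: C6-C4 and C5-C8, and the reaction as drawn is `O=[C:5]=[C:6](Cl)Cl.C[C:4]#[C:8]Br>>C[C:4]1=[C:8](Br)[C:5](=O)[C:6]1(Cl)Cl`. Two bonds form, and no bond is drawn as lost outright. C6-C5 drops to a single bond, and C8-C4 goes from triple to double.

Let me pin down who carries what. C5 is the carbonyl carbon and keeps its oxygen. C6 carries both chlorines. C4 carries the methyl group, and C8 carries the bromine. Now read along the new connections: C4 ends up bonded to C6, and C8 ends up bonded to C5. The bromine-bearing carbon therefore stands next to the carbonyl carbon in the product, and the methyl-bearing carbon stands next to the carbon with the two chlorines. The product holds a ring of four carbons, with the oxygen outside the ring.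

As drawn, from left to right, this step is a [2+2] cycloaddition of a ketene with an alkyne to a cyclobutenone.

Open points for these notes. How high is the saddle point between the two molecules and this ring? Does that height stay put when the same geometries are evaluated with other functionals and basis sets? What does a continuum around the molecules do to it? And where does the step end in energy?

One convention, to keep the numbers from getting mixed up: energies are given in electronic energy at ωB97M-V/def2-TZVP//B3LYP-D3(BJ)/def2-SVP in the gas phase and a barrier is counted from the separated molecules, unless something else is named. The reference number for this saddle point is a 15.8 kcal/mol barrier in electronic energy above the separated molecules at ωB97M-V/def2-TZVP//B3LYP-D3(BJ)/def2-SVP in the gas phase.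

That is one correct number among several for a single saddle point, and each of them needs its label attached. Side by side, the barrier in electronic energy above the separated molecules in the gas phase, always with the saddle point and the minima on both sides as optimised at B3LYP-D3(BJ)/def2-SVP, comes to 10.1 kcal/mol at B3LYP-D3(BJ)/def2-SVP, 15.8 kcal/mol at B3LYP/6-31G(d), 13.7 kcal/mol at M06-2X/6-31G(d) and 15.8 kcal/mol at ωB97M-V/def2-TZVP.

Two of those entries also go down as shifts against the level that made the geometries. The first shift to note: in electronic energy in the gas phase, the change from B3LYP-D3(BJ)/def2-SVP to B3LYP/6-31G(d)//B3LYP-D3(BJ)/def2-SVP raises the barrier, counted from the separated molecules, by 5.7 kcal/mol. The second shift to note: in electronic energy in the gas phase, the change from B3LYP-D3(BJ)/def2-SVP to M06-2X/6-31G(d)//B3LYP-D3(BJ)/def2-SVP raises the barrier, counted from the separated molecules, by 3.6 kcal/mol.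

Now the surroundings. For the first solvent, the barrier, counted from the separated molecules, falls by 1.5 kcal/mol on the way from the gas phase into a conductor-like polarizable continuum model of toluene, at B3LYP-D3(BJ)/def2-SVP, in electronic energy, and the barrier, counted from the separated molecules, falls by 1.9 kcal/mol on the way from the gas phase into the SMD (solvation model based on density) continuum model of toluene, at B3LYP-D3(BJ)/def2-SVP, in electronic energy. For the second solvent, the barrier, counted from the separated molecules, falls by 2.9 kcal/mol on the way from the gas phase into a conductor-like polarizable continuum model of acetonitrile, at B3LYP-D3(BJ)/def2-SVP, in electronic energy, and the barrier, counted from the separated molecules, falls by 3.7 kcal/mol on the way from the gas phase into the SMD (solvation model based on density) continuum model of acetonitrile, at B3LYP-D3(BJ)/def2-SVP, in electronic energy.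

Last point: where the step leads, with the ring closed.

The path has a reaction energy of -59.2 kcal/mol in electronic energy between the minima at the two ends of the path at B3LYP-D3(BJ)/def2-SVP in the gas phase.

The step has a reaction energy of -59.0 kcal/mol in electronic energy between the minima at the two ends of the path at ωB97M-V/def2-TZVP//B3LYP-D3(BJ)/def2-SVP in the gas phase.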